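`FC(F)/[N:7]=[CH:3]/[CH:2]=[N+:8]=[N-:4]`

The one bond that has to be made is N7-N4, and as drawn no bond has to be broken. The step is written `FC(F)/[N:7]=[CH:3]/[CH:2]=[N+:8]=[N-:4]>>FC(F)[n:7]1[n:4][n:8][cH:2][cH:3]1`. As drawn, from left to right, this step is a ring closure of an alpha-diazoimine to a 1,2,3-triazole. On the left stands an open chain. The difluoromethyl group stands on N7, N7 is doubly bonded to C3, C3 is singly bonded to C2, and C2 carries the diazo group, with N8 as its central atom and N4 as its terminal atom. N8 bears the formal positive charge and N4 the formal negative charge, while N7 bears no formal charge. C3 and C2 each hold one hydrogen. The chain of heavy atoms runs N7, C3, C2, N8, N4, so joining N7 to N4 closes it on itself.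

On the right stands a five-membered ring that carries the difluoromethyl group on a ring nitrogen, and this product as drawn has no formal charges. Around the ring the atoms run N7, N4, N8, C2, C3. The three nitrogens N7, N4 and N8 stand side by side, and C2 and C3 complete the ring, each still holding its hydrogen. The difluoromethyl group stands on N7 on both sides of the arrow. In the ring as drawn, C3-C2 gains double-bond character, and N7-C3 and C2-N8 each drop to a single bond. N8-N4 remains a link between neighbours.

For the path, what follows is electronic energy at B3LYP-D3(BJ)/def2-SVP in the gas phase wherever nothing else is named, with each barrier counted from the minimum at the reactant end of the path. Charges are IAO charges and bond orders are Wiberg bond orders in the IAO basis. Along the path the bonds change in one stage. The bond to look at is N7-N4, the link between the imine nitrogen and the terminal diazo nitrogen. 2% into the stretch of the path in which the bonds change, the electronic energy at B3LYP-D3(BJ)/def2-SVP in the gas phase stands at 6.9 kcal/mol above the minimum at the reactant end of the path; N7-N4 is 2.58 Å long (bond order 0.14).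

Where does the transition state lie? The transition state comes at 40% of the stretch of the path in which the bonds change. How far has the bond change come there? Judged by how far the bond change has come at the transition state, 27% (under 40% early, over 60% late), the transition state is early; the per cent of the stretch says where it lies on the way, which is another measure. How high does that transition state stand? The calculation gives a barrier of 9.5 kcal/mol in electronic energy above the minimum at the reactant end of the path at B3LYP-D3(BJ)/def2-SVP in the gas phase. Beside it stands a barrier of 11.2 kcal/mol in electronic energy above the minimum at the reactant end of the path at ωB97M-V/def2-TZVP//B3LYP-D3(BJ)/def2-SVP in the gas phase.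

Where does N7-N4 reach half of its change? N7-N4 reaches half of its change at 62% of the stretch of the path in which the bonds change. N7-N4 is the bond to read again. 76% into the stretch of the path in which the bonds change, the electronic energy at B3LYP-D3(BJ)/def2-SVP in the gas phase stands at 4.0 kcal/mol above the minimum at the reactant end of the path; N7-N4 is 1.70 Å long (bond order 0.83). At 76% of that stretch the path is not yet at its end: the energy there lies 18.8 kcal/mol above the minimum at the product end of the path. The calculation finds a reaction energy in electronic energy between the minima at the two ends of the path at B3LYP-D3(BJ)/def2-SVP in the gas phase that comes to -14.8 kcal/mol.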